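`C(Nc1ccc(Cl)cc1)(N1CCN(CCn2c3cc(OC)c[n:5]c3ccc2=O)CC1)=O.C[CH2:9][Br:1]`

How much of the N5-C9 bond exists at the transition state, how much of the C9-Br1 bond remains there, and how high is the barrier?

The reaction as drawn: `C(Nc1ccc(Cl)cc1)(N1CCN(CCn2c3cc(OC)c[n:5]c3ccc2=O)CC1)=O.C[CH2:9][Br:1]>>O(C)c1c[n+:5]([CH2:9]C)c2c(n(CCN3CCN(C(Nc4ccc(cc4)Cl)=O)CC3)c(cc2)=O)c1.[Br-:1]`

What happens here is an SN2 attack on an alkyl halide by a pyridine-type ring nitrogen.

What can the drawing alone settle? N5 is a ring nitrogen of the substrate, bonded to two ring carbons and bearing no substituent. One of those carbons is a ring-fusion atom, and the other carries only hydrogen. The methoxy group stands on the next ring carbon beyond that one. C9 is the methylene carbon of the bromoethane, and it carries a methyl group, two hydrogens and Br1. N5-C9 forms and C9-Br1 breaks. In the product N5 bears a positive formal charge, and bromide is the second product.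

What does the drawing leave open? The lengths, to begin with, and these need references. As references, the calculation returns C9-Br1 measuring 1.95 Å at the start of the path, and N5-C9 at 1.49 Å at the end of the path.

What do the two bonds measure at the transition state? The optimised structure has 1.95 Å for N5-C9 and 2.54 Å for C9-Br1 in the transition structure. How straight is the line through the three reacting atoms? The same structure has N5-C9-Br1 at 164° at the saddle.

How much bond is present in each? GFN2-xTB yielded the Wiberg bond orders and the charges. The calculation assigns an N5-C9 bond order of 0.37 at the saddle and a C9-Br1 bond order of 0.51.

Which partner supplies the electrons? The substrate has given up charge at the transition state, and the bromoethane has taken up charge at the saddle point.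

One question remains: how high? The neural network potential OrbMol v2 gave both energies and geometries. Counting starts at the complex of the two partners, in gas-phase free energy (298 K and 1 atm, Grimme's treatment of low modes), unless said otherwise. The step carries a barrier of 35.0 kcal/mol. The path began from a single starting conformer. The potential aims to copy ωB97M-V with def2-TZVPD.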